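Let us start with what stands on the board, `[H]/N=[C:6](/[C:4](C)=[N:1]/C)[N:7](N)N>>C[N:1]([C:4](C)=[C:6]=N)[N:7](N)N`. In the reactant `[H]/N=[C:6](/[C:4](C)=[N:1]/C)[N:7](N)N` the carbon C6 carries an imine nitrogen with its hydrogen, the nitrogen N7 and the carbon C4. N7 bears two amino groups. C4 holds a methyl group and is doubly bonded to N1, and N1 has a methyl group of its own. Now we look at the product `C[N:1]([C:4](C)=[C:6]=N)[N:7](N)N`. There N7, still with its two amino groups, sits on N1 and is gone from C6. So N7-N1 forms and N7-C6 breaks: the whole group on N7 moves from one end of the chain C6, C4, N1 to the other. Along that chain, C4-N1 drops to a single bond and C6-C4 rises to a double bond, which leaves C6 doubly bonded on both sides, to C4 and to its imine nitrogen. At the saddle point the reacting atoms N7, C6, C4 and N1 form a ring of four atoms.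

We found the saddle point and the minima on both sides of it at B3LYP-D3(BJ)/def2-SVP; the other levels are single points on those geometries. Before any energy goes on the board we fix our convention: unless something else is named, an energy here is an electronic energy at B3LYP-D3(BJ)/def2-SVP in the gas phase, and a barrier is counted from the minimum at the reactant end of the path.

Two questions are open. How high is the barrier for this shift of N7? And how much does the number depend on the level we name with it? We take the shifts before the barriers, each counted from the geometry's own level. With the dispersion term taken out, going from B3LYP-D3(BJ)/def2-SVP to B3LYP/def2-SVP//B3LYP-D3(BJ)/def2-SVP, in electronic energy in the gas phase, moves the barrier, counted from the minimum at the reactant end of the path, by 0.4 kcal/mol, which counts as about the same. For the remaining level, going from B3LYP-D3(BJ)/def2-SVP to ωB97M-V/def2-TZVP//B3LYP-D3(BJ)/def2-SVP, in electronic energy in the gas phase, raises the barrier, counted from the minimum at the reactant end of the path, by 4.8 kcal/mol.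

Now we write the barriers themselves next to the arrow, in the same order of levels: on the geometries optimised at B3LYP-D3(BJ)/def2-SVP, the saddle point's and those of the minima on both sides, the barrier in electronic energy above the minimum at the reactant end of the path in the gas phase comes to 72.9 kcal/mol at B3LYP-D3(BJ)/def2-SVP, 73.3 kcal/mol at B3LYP/def2-SVP and 77.7 kcal/mol at ωB97M-V/def2-TZVP.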